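At the reactant end of the path, before any bond has started to change, two separate molecules are present: a pyrone with a phenyl group on its ring, and propyne. The labelled step runs `O=c1o[c:1](-c2ccccc2)[cH:9][cH:5][cH:7]1.C[C:8]#[CH:3]>>C[C:8]1=[CH:3][C@:1]2(c3ccccc3)OC(=O)[C@H:7]1[CH:5]=[CH:9]2`. As drawn, from left to right, this step is a Diels-Alder reaction of a 2-pyrone with an alkyne.

Walk round the pyrone. Its six-membered ring holds one oxygen and five carbons. The ring oxygen is bonded on one side to the carbonyl carbon, which carries the second oxygen, and on the other side to C1. C1 carries the phenyl group and has no hydrogen. From C1 the ring runs through C9 and C5 to C7, each of these three carbons carrying one hydrogen, and C7 closes back onto the carbonyl carbon. The four carbons C1, C9, C5 and C7 are the diene of the pyrone, and its two ends differ. C1 stands next to the ring oxygen and bears the phenyl group. C7 stands next to the carbonyl carbon and bears one hydrogen.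

Now the alkyne. Propyne has three carbons, and the triple bond is C8-C3. C8 bears the methyl group and C3 bears one hydrogen.

Two new bonds form, C7-C8 and C1-C3. The methyl-bearing end of the alkyne goes to the carbon beside the carbonyl, and the hydrogen-bearing end goes to the carbon with the phenyl group. No bond breaks in this step as drawn. Everything else is a change of order. C5-C9 rises to a double bond, C7-C5 drops to a single bond, and C9-C1 drops to a single bond. The triple bond C8-C3 becomes a double bond.

The product is `C[C:8]1=[CH:3][C@@:1]2(c3ccccc3)[CH:9]=[CH:5][C@@H:7]1C(=O)O2`. C1 and C7 are now its bridgeheads, joined by three bridges of two atoms each. One bridge is C9 and C5, with a double bond between them. One is C3 and C8, also with a double bond. The third is the ring oxygen and the carbonyl carbon, the ester group of the old pyrone. C1 carries the phenyl group, the ring oxygen, C9 and C3. C7 carries its hydrogen, the carbonyl carbon, C5 and C8, and C8 keeps its methyl group.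

Energies are electronic, at B3LYP-D3(BJ)/def2-SVP in the gas phase, counted from the complex of the two partners; how far a bond has come means the share made of its change in Wiberg bond order between the path's two ends. 27.8 kcal/mol is the barrier, -23.9 kcal/mol the reaction energy. The saddle point in numbers: C7-C8 2.23 Å (bond order 0.33) and C1-C3 2.16 Å (bond order 0.37). The 234 steps of its class, computed alike, have a median of 33% for how far the two forming bonds have come at the saddle point, and eight of ten lie between 31% and 35%; here it is 36% on the mean: this step lies at the upper edge of that span, within a point of its end. Up to a reaction energy of -32.0 kcal/mol, their median, these steps make up the more downhill half, with saddle points at a median of 32%; the other half at 34%: in this class the bonds have come less far at the saddle points of the more downhill steps; this step is of the less downhill half. Its class beside two others computed alike, in the order of their median reaction energies; each gives that median and the median of how far the bonds have come at the saddle points: 94 steps of the kind a 1,3-dipolar cycloaddition of a nitrile ylide to an alkyne: -88.7 kcal/mol, 18%; this step's own class, 234 steps: -32.0 kcal/mol, 33%; 72 steps of the kind a [2,3]-sigmatropic rearrangement of a propargylic sulfenate to an allenyl sulfoxide: +4.1 kcal/mol, 50%. Eight of ten or more of the steps of this step's class keep within 2 points of its median; allow for as much on a next step of the class; less far the more downhill that next step is. At the more reliable ωB97M-V/def2-TZVP the median reaction energy for the [2,3]-sigmatropic rearrangement of a propargylic sulfenate to an allenyl sulfoxide would be about -4 kcal/mol in place of +4.1 kcal/mol, so over half of the steps counted for it are downhill, not uphill.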